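On seeing `c1cccc(OC)c1N1CCC(CC1)CN(C[C@H]1Oc2ccccc2OC1)[C:2]([O:5][C:1](C)([CH3:8])C)=[O:4]>>c1(N2CCC(CC2)CN(C[C@@H]2COc3ccccc3O2)[C:2]([OH:4])=[O:5])c(cccc1)OC.[C:1](=[CH2:8])(C)C`, the forecaster judged that the tertiary centre at C1 would decide the character of the transition state. This is a loss of isobutene from a tert-butyl carbamate.

In the reactant, O5 links the carbonyl carbon C2 to C1, O4 is the carbonyl oxygen, and C8 is a methyl carbon on C1 that carries H8. Away from the carbamate, the reactant has a methoxyphenyl group on the nitrogen of a six-membered ring. In one product, the former H8 sits on O4 and C2 is double-bonded to O5. In the other product, C1 and C8 are double-bonded in isobutene. So O4-H8 forms, while O5-C1 and C8-H8 break. C2-O4 drops to a single bond, and C2-O5 and C1-C8 each rise to a double bond.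

The forecaster reasoned that three alkyl groups at C1 would stabilise positive charge there. It pictured an ion-pair-like transition state, with a tert-butyl cation in close contact with a carbamate anion. The forecaster expected O5-C1 to stretch well ahead of the hydrogen transfer, and it expected that bond to be largely broken at the saddle point. The forecaster thought that C8-H8 should be only moderately stretched, and it reasoned that methyl hydrogens in the cation-like fragment would be acidic and transfer late. The forecaster argued that the nitrogen lone pair would feed into the carbonyl and make O4 more basic than in a simple ester. It thought that this should lower the barrier slightly. The forecaster reasoned that the gas phase would offer no stabilisation of the charge separation, so the barrier should get no help there. It judged that the tertiary group and the carbamate donation would keep the barrier from the higher values of primary esters.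

Now for the calculation. Energies and geometries come from OrbMol v2, which is a neural network potential. The potential approximates ωB97M-V/def2-TZVPD. The electronic energies were corrected by a small network trained on related steps at the potential's target DFT level. Counting starts at the starting minimum, in gas-phase electronic energy.

On the energy balance, the step carries a reaction energy of 11.6 kcal/mol between the minima at either end, with the products together as one complex. How high is the climb? The step needs a 40.8 kcal/mol barrier. The blind guess of 40.0 kcal/mol for the barrier turned out 0.8 kcal/mol too low. A single initial conformer underlies the barrier.

Next come the bonds themselves. The bond orders are Wiberg values, by GFN2-xTB. The two carbon-oxygen bonds at C2 show a C2-O4 bond order of 1.33 at the saddle point beside a C2-O5 bond order of 1.43. The bond between the two alkene carbons has a C1-C8 bond order of 1.36. The three bonds that form or break carry an O4-H8 bond order of 0.29, an O5-C1 bond order of 0.22 and a C8-H8 bond order of 0.53.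

What of the new bond to H8? The product has an O4-H8 distance of 0.98 Å at the path's product end, and the saddle point has O4-H8 of length 1.38 Å in the transition state.

Then the bond to the tertiary carbon. The reactant has O5-C1 at 1.46 Å at the reactant end. The saddle point shows O5-C1 measuring 2.17 Å at the transition state, and the forecast of 2.40 Å for O5-C1 proved 0.23 Å too long.

The methyl carbon and its hydrogen come next. The reactant has C8-H8 at 1.09 Å at the path's reactant end. In the optimised saddle point the computation shows C8-H8 of length 1.26 Å at the saddle; the guess of 1.27 Å for C8-H8 turned out 0.01 Å too long. The electronic energies include no zero-point energy, while a hydrogen moves in this step.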